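Question: for the closure of `Cc1[nH]c(O)c(C)c1N` to `CC1=C(N)[C@@]2(C)N[C@@]12O`, how high is the barrier, how long is the new bond at the saddle point, and where on the path does the saddle point lie?

The forecaster could see the two drawn structures, the bonds that change, the method and the medium. It could see nothing that comes out of the calculation itself. The labelled reaction is `C[c:9]1[c:5](N)[c:1](C)[nH][c:7]1O>>C[C:9]1=[C:5](N)[C@@:1]2(C)N[C@@:7]12O`. In the reactant, C1 and C7 are the two ring carbons next to the ring nitrogen; C1 bears a methyl group and C7 a hydroxyl group. C5 carries the amino group and C9 the other methyl group. C7-C1 forms, and nothing breaks. The five-membered ring becomes a bicycle. In it a three-membered ring of C1, the nitrogen and C7 shares the new bond with a four-membered ring of C1, C5, C9 and C7. The one double bond that remains is drawn between C5 and C9.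

The forecaster reasoned that the reactant would give up the stabilization of its cyclic conjugated ring. It reasoned that the product would have to pay for two small fused rings. The barrier should then be of the order of these two costs combined, and the forecaster expected the substituents to change that only slightly. The forecaster argued that the product would lie high above the reactant, so that the transition state should look like the product. The new bond was expected to be largely made there. For the length, the forecaster assumed a starting separation set by the two carbons flanking one atom, and it expected an ordinary single bond at the end. The guessed value at the saddle point would lie between these two.

Now the calculation. As to the course of the path, the path has a single stage. The saddle point is characterised by a single imaginary frequency of 370i cm-1. The calculation gives C7-C1 at 1.93 Å at the transition state, and then C7-C1 at 1.48 Å at the product end of the path. A convention is needed here: by bond order is meant the Wiberg bond order in the IAO basis, by charge the IAO charge, at B3LYP-D3(BJ)/def2-SVP. The calculation gives a C7-C1 bond order of 0.41 at the transition state, and C7-C1 stands at 38% of its change in bond order. Around the four-membered ring it gives a C7-C9 bond order of 0.99, a C5-C9 bond order of 1.47 and a C5-C1 bond order of 1.08. On C7 the calculation gives a charge of 0.26 e on C7 at the reactant end of the path and a charge of 0.42 e on C7 at the transition state. On C1 it gives a charge of -0.02 e on C1 at the reactant end of the path and a charge of -0.13 e on C1 at the transition state.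

The energies need their convention too: unless something else is named, an energy here is an electronic energy at ωB97M-V/def2-TZVP on geometries from B3LYP-D3(BJ)/def2-SVP in the gas phase, and a barrier is counted from the minimum at the reactant end of the path. The calculation gives a barrier of 82.6 kcal/mol in electronic energy above the minimum at the reactant end of the path at ωB97M-V/def2-TZVP//B3LYP-D3(BJ)/def2-SVP in the gas phase. For the whole step it gives a reaction energy of 61.2 kcal/mol in electronic energy between the minima at the two ends of the path at ωB97M-V/def2-TZVP//B3LYP-D3(BJ)/def2-SVP in the gas phase. With other methods, on this one geometry the barrier in electronic energy above the minimum at the reactant end of the path in the gas phase comes to 84.6 kcal/mol at B3LYP-D3(BJ)/def2-SVP, 84.1 kcal/mol at M06-2X/def2-TZVP and 82.6 kcal/mol at ωB97M-V/def2-TZVP.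

The verdicts come guess by guess. On the length of the new bond: the blind forecast of 1.90 Å for C7-C1 at the transition state came out 0.03 Å too short, which counts as a hit. On the place of the saddle point along the path: the blind forecast that the transition state would be late does not hold: this is an early transition state. On the height: the blind forecast of 68.0 kcal/mol for the barrier in electronic energy above the minimum at the reactant end of the path at ωB97M-V/def2-TZVP//B3LYP-D3(BJ)/def2-SVP in the gas phase came out 14.6 kcal/mol too low.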